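At the reactant end of the path no bond has started to change, and there is a single molecule, `CC[C@@:4]1(c2ccc([N+](=O)[O-])cc2)[CH2:7][C:1](=O)[O:5]1`. The whole step as drawn is `CC[C@@:4]1(c2ccc([N+](=O)[O-])cc2)[CH2:7][C:1](=O)[O:5]1>>CC[C:4](c1ccc([N+](=O)[O-])cc1)=[CH2:7].O=[C:1]=[O:5]`. The step drawn here, read from left to right, is a loss of carbon dioxide from a beta-lactone ([2+2] cycloreversion to an alkene).

What is the reactant? It is the beta-lactone of that class name, with a four-membered ring of three carbons and one oxygen. Going round the ring, the carbonyl carbon C1 is joined to the ring oxygen O5, O5 to the ring carbon C4, C4 to the methylene carbon C7, and C7 back to C1. Outside the ring, C1 also carries a second oxygen through a double bond.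

What sits on these atoms? C4 bears an ethyl group and a phenyl ring, and that phenyl ring has a nitro group para to its point of attachment. With O5 and C7 as its other two neighbours, C4 has four different groups and is drawn as a stereocentre of defined configuration. C7 bears two hydrogens. C1 and O5 bear no hydrogen and no carbon substituent.

What stands at the product end? There are two molecules. One is the alkene `CC[C:4](c1ccc([N+](=O)[O-])cc1)=[CH2:7]`, in which C4 keeps the ethyl group and the nitrophenyl group and C7 is a methylene end. C4 has three neighbours there and is no longer a stereocentre. The other is carbon dioxide, `O=[C:1]=[O:5]`, which holds C1, O5 and the carbonyl oxygen of the reactant.

Which bonds change? Two bonds break, and both belong to the ring: C7-C1 breaks and C4-O5 breaks. They lie opposite each other in the ring and share no atom. The other two ring bonds stay in place and change their order. C7-C4 rises to a double bond and O5-C1 rises to a double bond. No bond forms between atoms that were apart in the reactant. Every one of the four ring bonds therefore changes in this one step, and the ring splits into a carbon-carbon piece and a carbon-oxygen piece.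

At B3LYP-D3(BJ)/def2-SVP in the gas phase: electronic energies, counted from the minimum at the reactant end of the path; a bond's progress is the share made of its change in Wiberg bond order between the path's two ends. 30.0 kcal/mol up to the saddle point, -17.7 kcal/mol from end to end of the path. The saddle point has C7-C1 at 1.72 Å (bond order 0.64) and C4-O5 at 2.26 Å (bond order 0.14). On the mean the two breaking bonds have come 58% of their way at the saddle point; the 142 steps of its class computed alike show a median of 59%, eight of ten between 57% and 60%: this step lies at the lower edge of that span, within a point of its end. Up to a reaction energy of -14.7 kcal/mol, their median, these steps make up the more downhill half, with saddle points at a median of 59%; the other half at 59%: within a point of each other: in this class the two halves do not part; this step is of the more downhill half. Three classes computed alike, in the order of their median reaction energies, each with that median and with the median of how far the bonds have come at its saddle points: 78 steps of the kind a Diels-Alder reaction with an alkyne as the dienophile: -54.9 kcal/mol, 29%; this step's own class, 142 steps: -14.7 kcal/mol, 59%; 152 steps of the kind a [1,5]-sigmatropic shift of a silyl group around a cyclopentadiene ring: +1.4 kcal/mol, 51%. In 0 of every 100 steps of this step's class the bond that stands in C7-C1's place is further along at the saddle point than the one in C4-O5's, in 98 the other way round; in 2 the two are level or no call can be made; in this step C4-O5 is the further along. On a next step of this step's class allow for 2 points to either side of the class's median: eight of ten or more of its steps lie within that. This step's barrier is better taken from ωB97M-V/def2-TZVP, which on the same geometries gives 37.2 kcal/mol.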